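The question is how high the barrier of the step `C/[CH:8]=[N:3]\[NH2:1].C[C:4](C)=[NH:9]>>[H]/[N:1]=[N:3]/[CH:8](C)[C:4](C)(C)[NH2:9]` lies and what its transition state looks like.

The forecaster thought of an ene-type reaction with a cyclic transition state and no intermediate. The structures give the atoms of that picture. H1 is bonded to N1, N1 is joined to N3, and N3 is joined to C8 by a double bond. C8 carries one methyl group. C4 carries two methyl groups and is joined to N9 by a double bond. Partner A is `C[C:4](C)=[NH:9]`, which bears C4 and N9, and partner B is `C/[CH:8]=[N:3]\[NH2:1]`, which bears N1, N3, H1 and C8. Across the step two bonds form, C4-C8 and N9-H1, and one breaks, N1-H1. N1-N3 rises to a double bond, while C8-N3 and C4-N9 each drop to a single bond. The reacting atoms C4, C8, N3, N1, H1 and N9 make a ring of six atoms at the transition state.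

The forecaster reasoned that the new carbon-carbon bond and the new nitrogen-nitrogen double bond should outweigh the lost carbon-nitrogen pi bond and the lost nitrogen-hydrogen bond, but it miscounted, as the step loses two carbon-nitrogen pi bonds and also gains a nitrogen-hydrogen bond. It concluded that the step should release energy overall. The forecaster judged the methyl groups on C4 and C8 to be a burden on the new carbon-carbon bond. It thought that partner A should be a weaker enophile than a carbonyl compound or an activated alkene. The forecaster concluded that the barrier should lie in the range of ene reactions between unactivated partners. The forecaster assumed that N1 and N9 would be of similar basicity, which is probably mistaken, since an imine nitrogen like N9 is normally more basic than a hydrazone amino nitrogen like N1. On the forecaster's assumption, H1 should stand roughly midway between them and somewhat nearer to N1. The bond to N9 should still be developing while the carbon-carbon bond should still be long. The transition state of such a step should sit near the middle of the path.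

The calculation takes these questions one at a time, geometry ahead of energy. The saddle point has a single imaginary frequency of 746i cm-1, and the path has a single stage.

The hydrogen in transit is the place to begin. The optimised structure has N9-H1 measuring 1.17 Å at the transition state. Concerning this bond, the forecast of 1.35 Å for N9-H1 is 0.18 Å longer than the calculated value. On the other side of H1, the path opens with N1-H1 measuring 1.03 Å at the reactant end of the path. The saddle point then has N1-H1 measuring 1.46 Å at the transition state. The forecast of 1.25 Å for N1-H1 is 0.21 Å shorter than the calculated value. The carbon-carbon contact shows C4-C8 measuring 2.43 Å, and the path closes with C4-C8 measuring 1.59 Å at the product end of the path.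

The next question is how far each bond has come. By bond order is meant the Wiberg bond order in the IAO basis, by charge the IAO charge, at B3LYP-D3(BJ)/def2-SVP. The saddle point carries a C4-C8 bond order of 0.24 at the transition state, an N9-H1 bond order of 0.59 and an N1-H1 bond order of 0.32. The three bonds of the ring that change order stand at a C4-N9 bond order of 1.49, an N1-N3 bond order of 1.39 and a C8-N3 bond order of 1.51. C4-C8 has covered 27% of the way to its product bond order, while N9-H1 has covered 62% of the way to its product bond order. N1-H1 has covered 64% of the way to its product bond order. On average the three forming and breaking bonds stand at 51% of their change in bond order, with a synchronicity of 0.76 at the transition state. On the place of the saddle point along the path, the blind forecast that the transition state would be central holds: the saddle point is central. As for the sequence, along the path N1-H1 and N9-H1 change together, and along the path N1-H1 changes before C4-C8.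

Between the two partners, the gap from the HOMO of partner B to the LUMO of partner A at B3LYP-D3(BJ)/def2-SVP, 6.3 eV, is smaller than the gap from the HOMO of partner A to the LUMO of partner B at B3LYP-D3(BJ)/def2-SVP, 7.3 eV. Partner A has given up 0.13 e of charge at the transition state, and partner B has taken up 0.13 e of charge at the transition state.

That leaves the energy. What follows is electronic energy at ωB97M-V/def2-TZVP on geometries from B3LYP-D3(BJ)/def2-SVP in the gas phase wherever nothing else is named, with each barrier counted from the complex of the two partners. Between the ends of the path the calculation places a reaction energy in electronic energy between the minima at the two ends of the path at ωB97M-V/def2-TZVP//B3LYP-D3(BJ)/def2-SVP in the gas phase that comes to -4.7 kcal/mol. Each partner must be distorted out of its own shape to reach the saddle point. The electronic distortion energy of partner B at B3LYP-D3(BJ)/def2-SVP in the gas phase, 51.7 kcal/mol, is larger than that of partner A, 7.5 kcal/mol. Opposite this distortion stands an electronic interaction energy of -41.8 kcal/mol between the two distorted partners at the transition state at B3LYP-D3(BJ)/def2-SVP in the gas phase. The climb comes in two counts. One is a barrier in electronic energy above the separated molecules at B3LYP-D3(BJ)/def2-SVP in the gas phase that comes to 17.5 kcal/mol. The other, the one the question asks for, is a barrier in electronic energy above the complex of the two partners at ωB97M-V/def2-TZVP//B3LYP-D3(BJ)/def2-SVP in the gas phase that comes to 32.3 kcal/mol. The blind forecast of 27.0 kcal/mol for the barrier in electronic energy above the complex of the two partners at ωB97M-V/def2-TZVP//B3LYP-D3(BJ)/def2-SVP in the gas phase lies 5.3 kcal/mol under the calculated value.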